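`CC(C)[C+]([CH:4]=[CH2:1])[CH:8]=[CH2:9]>>CC(C)C1=[CH:8][CH2:9][CH2:1][CH+:4]1`

`c1cc([C+]([CH:4]=[CH2:1])[CH:8]=[CH2:9])co1>>c1cc(C2=[CH:8][CH2:9][CH2:1][CH+:4]2)co1`

Each of the two reactions drawn here, read from left to right, is a 4 pi electrocyclic ring closure of a pentadienyl cation.

What stays the same in both reactions is the skeleton and everything that happens to it. The isopropyl member and the 3-furyl member are each a cation drawn with its formal positive charge on a central unlabelled carbon. That carbon carries two vinyl arms: in one, C4 is double-bonded to the methylene end C1, and in the other, C8 is double-bonded to the methylene end C9. The two methylene ends join, so C1-C9 forms. No bond breaks as drawn. C1-C4 drops to a single bond, and C8-C9 drops to a single bond. In the products, the central carbon is double-bonded to C8, and the formal positive charge stands on C4.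

Each product is a cation with a five-membered carbon ring that holds one double bond. The changed group is the third substituent on the central carbon: an isopropyl group, joined through its own central carbon, or a 3-furyl group, a five-membered ring with one oxygen, joined through a carbon that has no bond to that oxygen. The central carbon is neither end of the new bond. C4 and C8 stand between it and the atoms C1 and C9, so the group sits further off than next to them, and it stays on that carbon in the product.

One set of geometries, from the gas phase, serves both media; no lower barrier is named where the two lie within 1.0 kcal/mol; the numbers compared are electronic energies at B3LYP-D3(BJ)/def2-SVP; a barrier means, for both members, the height above the reactant at its lowest located minimum.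

The isopropyl member's barrier stands at 9.0 kcal/mol and the 3-furyl member's at 16.1 kcal/mol in the gas phase, a gap of 7.1 kcal/mol with the isopropyl member as the lower.

In a conductor-like polarizable continuum model of acetonitrile one finds a barrier of 7.1 kcal/mol for the isopropyl member and of 12.5 kcal/mol for the 3-furyl member; the gap is 5.4 kcal/mol, and the lower barrier is the isopropyl member's.

With the change of medium the isopropyl member's barrier moves by -1.9 kcal/mol and the 3-furyl member's by -3.6 kcal/mol; with its sign, as the 3-furyl member's barrier less the isopropyl member's, the gap reads +7.1 kcal/mol and then +5.4 kcal/mol: a move of 1.7 kcal/mol.

Across 44 counted pairs of 31 reactions in this class, a gap moves by 1.4 kcal/mol in the median where a barrier moves by 2.4 kcal/mol (sizes alone), and by 2.2 kcal/mol or less in eight pairs of ten; among the 39 pairs with a called gap in the gas phase the order is the same in the conductor-like model of acetonitrile for 34, the other way round for none and too close to call for 5; the count holds this pair too.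

Where a further pair of the class comes in, the gap in the conductor-like model of acetonitrile is usually found within 2.2 kcal/mol of the gap in the gas phase; a barrier by itself moves by 2.4 kcal/mol in the median, more than a gap (1.4 kcal/mol) but less than twice as far; none of these numbers says how accurate the continuum model is.

Worked on this pair: a move of 1.7 kcal/mol, within the 2.2 kcal/mol that eight of ten keep; and the order stands: the lower barrier is the isopropyl member's in the gas phase and in the conductor-like model of acetonitrile.

How often such an estimate holds was counted on some computed cases of the class; for further cases it may hold less often.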